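Change only the group on the carbon of a nitrile oxide, and how much does the barrier to its ring-forming addition across a nitrile actually move?

Here is the reaction I have in mind, drawn for the trifluoromethyl member: `FC(F)(F)[C:2]#[N+:5][O-:9].C1COC([C:3]#[N:4])O1>>FC(F)(F)[c:2]1[n:5][o:9][c:3](C2OCCO2)[n:4]1`. Two molecules go in and one comes out. The nitrile partner is `N#CC1OCCO1` in every member, a cyano group attached to a ring of five atoms that holds two oxygens, and that ring takes no part in the bonds that form. The other partner is `[O-:9][N+:5]#[C:2]C(F)(F)F`, with the chain C2, N5, O9 as its working end, a positive formal charge on the nitrogen and a negative one on the oxygen.

Two bonds form in each member. C2-N4 joins the carbon of that chain to the nitrile nitrogen, and O9-C3 joins the chain's oxygen to the nitrile carbon. No bond is drawn as breaking. The atoms C2, N5, O9, C3 and N4 make up a ring of five atoms at the transition state, and the same atoms make up the ring of the product, `FC(F)(F)c1noc(C2OCCO2)n1`.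

The four members differ in one spot, the group on C2. Beside the trifluoromethyl compound stand `[O-:9][N+:5]#[C:2]Cl`, the chloro member, `[O-:9][N+:5]#[C:2]Br`, the bromo member, and `C[C:2]#[N+:5][O-:9]`, the methyl member. That group sits directly on C2, the atom that takes up the new bond to N4. As drawn, the members fall into two pairs. In the chloro and bromo members a halogen is bonded straight to C2. In the trifluoromethyl and methyl members a carbon is bonded there, carrying three fluorines in one case and three hydrogens in the other. The ring at the transition state and the atoms that take up the new bonds are shared by all four.

The practical questions are plain. How high is each climb, and which other quantity changes from member to member along with it?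

For the energies that come now, energies are given in electronic energy at ωB97M-V/def2-TZVP//B3LYP-D3(BJ)/def2-SVP in the gas phase and a barrier is counted from the separated molecules, unless something else is named. The calculation lines up the four members, in rising order of the barrier in electronic energy above the separated molecules at ωB97M-V/def2-TZVP//B3LYP-D3(BJ)/def2-SVP in the gas phase: the chloro member, 9.4 kcal/mol; the bromo member, 11.2 kcal/mol, and the methyl member, 11.7 kcal/mol, about the same; the trifluoromethyl member, 12.8 kcal/mol. The whole ladder spans a range of 3.4 kcal/mol between the lowest and the highest value of the barrier in electronic energy above the separated molecules at ωB97M-V/def2-TZVP//B3LYP-D3(BJ)/def2-SVP in the gas phase in the series.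

Next I want to look inside the transition state. For what comes now, by bond order is meant the Wiberg bond order in the IAO basis, by charge the IAO charge, at B3LYP-D3(BJ)/def2-SVP. How far has the reaction got at the top of the climb? The transition state is early in all four members. Do the two new bonds keep pace with each other? C2-N4 and O9-C3 are about equally far along at the transition state of the methyl member, and at the transition state of the chloro member, C2-N4 and O9-C3 are about equally far along. At the transition state of the bromo member, C2-N4 and O9-C3 are about equally far along.

Now the distances across the set. For the new carbon-nitrogen bond, in rising order of the length of C2-N4 at the transition state: the trifluoromethyl member, 2.00 Å; the methyl member, 2.08 Å, and the bromo member, 2.10 Å, and the chloro member, 2.11 Å, about the same. For the new carbon-oxygen bond, in rising order of the length of O9-C3 at the transition state: the methyl member, 2.14 Å; the bromo member, 2.19 Å, and the chloro member, 2.22 Å, about the same; the trifluoromethyl member, 2.33 Å.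

Charges are the next thing to read, starting with the nitrile nitrogen. Across the set, in rising order of the charge on N4 at the transition state: the methyl member, -0.28 e; the bromo member, -0.25 e, and the chloro member, -0.25 e, about the same; the trifluoromethyl member, -0.22 e. Then comes the carbon that carries the varied group: in rising order of the charge on C2 at the transition state: the bromo member, -0.05 e; the chloro member, 0.01 e; the trifluoromethyl member, 0.04 e; the methyl member, 0.13 e. Does the charge on C2 go along with the barrier?

Among the four members, in three of the five pairs that differ in both, the lower barrier in electronic energy above the separated molecules at ωB97M-V/def2-TZVP//B3LYP-D3(BJ)/def2-SVP in the gas phase goes with the more negative charge on C2 at the transition state, in the other two with the more positive: the two do not go one way together.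

Next comes the far end of the path, the product side. The four members line up there in rising order of the reaction energy in electronic energy between the separate, relaxed molecules of the two sides at ωB97M-V/def2-TZVP//B3LYP-D3(BJ)/def2-SVP in the gas phase: the chloro member, -70.4 kcal/mol; the bromo member, -67.0 kcal/mol; the trifluoromethyl member, -65.2 kcal/mol; the methyl member, -61.7 kcal/mol. Does the reaction energy go along with the barrier here?

Among the four members, in four of the five pairs that differ in both, the lower barrier in electronic energy above the separated molecules at ωB97M-V/def2-TZVP//B3LYP-D3(BJ)/def2-SVP in the gas phase goes with the lower reaction energy between the separate, relaxed molecules of the two sides, in the other one with the higher.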